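Across `F[B-:5](F)([CH2:2][CH:7]=[CH2:6])[N+:3](Cc1ccoc1)=[CH2:1]>>F[B:5](F)[N:3](Cc1ccoc1)[CH2:1][CH2:6][CH:7]=[CH2:2]`, C6-C1 has to form and C2-B5 has to break. The step drawn here, read from left to right, is a transfer of the allyl group from boron to the imine carbon within the adduct of an allylborane with an imine, over a ring of six, giving an aminoborane.

The double bonds shift as well: C7-C2 rises to a double bond, C6-C7 drops to a single bond, and N3-C1 drops to a single bond. In the reactant, C2 is the end of the allyl group that is attached to B5, and C6 is the other end, the atom that has to reach C1. Two fluorines stand on B5, and N3 carries a methylene group that leads to the furan ring. B5 bears a formal minus charge and N3 a formal plus charge; both are neutral in the product.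

Do the two bonds change in a single event, or does an intermediate lie between the ends? Along the path the bonds change in one stage. In the calculation, along the path C6-C1 and C2-B5 change together.

How long are these bonds at the saddle point? The optimised structure has C6-C1 at 2.13 Å and C2-B5 at 1.89 Å at the transition state, with a single imaginary frequency of 433i cm-1. For scale, the new bond ends at a C6-C1 distance of 1.54 Å at the product end of the path, and the old one starts from a C2-B5 distance of 1.63 Å at the reactant end of the path. The six atoms of the ring, C1, N3, B5, C2, C7 and C6, lie there in a boat.

How far has each bond come by this point? The bond orders are of Wiberg's kind, in the IAO basis and the charges are IAO charges, at B3LYP-D3(BJ)/def2-SVP. C6-C1 stands at 43% of its change in bond order at the transition state, and C2-B5 stands at 37% of its change in bond order. The two forming and breaking bonds have made 40% of their change in bond order on average, with a synchronicity of 0.92 at the transition state. The saddle point is central.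

What happens to the charge on the two carbons that meet? C1 carries a charge of -0.06 e on C1 at the reactant end of the path, next to a charge of -0.10 e on C1 at the transition state. C6 has a charge of -0.32 e on C6 at the reactant end of the path, beside a charge of -0.32 e on C6 at the transition state.

How high is the climb, and where does the step end? What follows is electronic energy at PBE0-D3(BJ)/def2-TZVP on geometries from B3LYP-D3(BJ)/def2-SVP in the gas phase, with each barrier counted from the reactant at its lowest located minimum, wherever nothing else is named. The calculation arrives at a barrier of 10.9 kcal/mol at PBE0-D3(BJ)/def2-TZVP//B3LYP-D3(BJ)/def2-SVP in the gas phase, in electronic energy, above the reactant at its lowest located minimum. The step closes, as computed, with a reaction energy of -25.9 kcal/mol at PBE0-D3(BJ)/def2-TZVP//B3LYP-D3(BJ)/def2-SVP in the gas phase, in electronic energy, between the reactant and the product, each at its lowest located minimum.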